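Student: When this ring loses carbon dioxide it can give an E-alkene or a Z-alkene, so how high is each barrier, and where do the two paths differ?

Tutor: Let us begin with the drawings, and take them slowly. The Z-alkene path starts from `O=[C:9]1[CH2:4][CH:1]=[CH:7][C@H:8](Cc2ccccc2)[O:2]1` and the E-alkene path from `O=[C:9]1[CH2:4][CH:1]=[CH:7][C@@H:8](Cc2ccccc2)[O:2]1`. The ring of this molecule has six atoms. C9 is the carbonyl carbon, bound to the ring oxygen O2 and to C4, a methylene group. C4 is joined to C1, and C1 carries a double bond to C7. C8 stands next to C7 and closes the ring through O2. C8 also carries the benzyl group and one hydrogen, and the two drawings differ in the hand at this carbon alone. They are mirror images, and the hand drawn is arbitrary, since either enantiomer can take either path.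

Now read off what must change. C4-C9 breaks and C8-O2 breaks. O2-C9 rises to a double bond, which gives carbon dioxide. C4-C1 and C7-C8 each rise to a double bond, and C1-C7 drops to a single bond. Both paths make these same changes, as you can see in `O=[C:9]1[CH2:4][CH:1]=[CH:7][C@H:8](Cc2ccccc2)[O:2]1>>O=[C:9]=[O:2].c1ccc(C/[CH:8]=[CH:7]\[CH:1]=[CH2:4])cc1` and `O=[C:9]1[CH2:4][CH:1]=[CH:7][C@@H:8](Cc2ccccc2)[O:2]1>>O=[C:9]=[O:2].c1ccc(C/[CH:8]=[CH:7]/[CH:1]=[CH2:4])cc1`. They part in the geometry of the new double bond at C7-C8, and the paths take their names from it.

Here is how a forecaster reasoned from the structures alone. The forecaster pictured the benzyl group on C8 turned outward on the way to the E double bond and inward on the way to the Z double bond. The forecaster reasoned that the inward group would press toward the hydrogens on C4 and C1 and toward the departing carbon dioxide. The outward group would stay in open space, and the E diene should be the more stable arrangement. The forecaster expected that the E-alkene path would have the lower barrier. It thought that one substituent turned inward would cost less than a full eclipsing.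

Now for energies: barriers are counted from the reactant at its lowest located minimum; unless something else is named they are given in electronic energy, in the gas phase, at ωB97M-V/def2-TZVP//B3LYP-D3(BJ)/def2-SVP. On the ordering of the two paths, the blind forecast that the E-alkene path would have the lower barrier holds: the barrier in electronic energy above the reactant at its lowest located minimum at ωB97M-V/def2-TZVP//B3LYP-D3(BJ)/def2-SVP in the gas phase on the Z-alkene path, 52.6 kcal/mol, is higher than that on the E-alkene path, 45.0 kcal/mol. The blind forecast of 2.5 kcal/mol for the gap by which the E-alkene path would lie below the other, both barriers taken in electronic energy above the reactant at its lowest located minimum at ωB97M-V/def2-TZVP//B3LYP-D3(BJ)/def2-SVP in the gas phase, came out 5.1 kcal/mol too small.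

Next, let us walk each path up to its saddle point. When we speak of how far a bond has come, the bond orders are of Wiberg's kind, in the IAO basis, at B3LYP-D3(BJ)/def2-SVP. The Z-alkene path arrives at a structure with C4-C9 at 1.79 Å and C8-O2 at 2.24 Å at the Z-alkene transition state. At the Z-alkene transition state, C8-O2 is further along than C4-C9. Ask the same of the other path. The E-alkene path arrives at a structure with C4-C9 at 1.76 Å and C8-O2 at 2.20 Å at the E-alkene transition state. At the E-alkene transition state, C4-C9 is less advanced than C8-O2. Does the saddle point look like the ring or like the fragments? The transition state is central in both paths.

Now put the two paths side by side. The E-alkene path is favoured over the Z-alkene path, of the paths computed. In numbers, the barrier in electronic energy above the reactant at its lowest located minimum at ωB97M-V/def2-TZVP//B3LYP-D3(BJ)/def2-SVP in the gas phase of the Z-alkene path lies 7.6 kcal/mol above that of the E-alkene path.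

What sets the two saddle points apart? Start with how the two breaking bonds share the work. The two paths are about the same in the share of its change in bond order that C4-C9 has made and the share of its change in bond order that C8-O2 has made, all at the transition state. Then look at the lengths, bond by bond. For the breaking carbon-oxygen bond, C8-O2 at the E-alkene transition state, 2.20 Å, is shorter than that bond at the Z-alkene transition state, 2.24 Å. Now turn from the saddle points to the separated products. The reaction energy in electronic energy between the separate, relaxed molecules of the two sides at ωB97M-V/def2-TZVP//B3LYP-D3(BJ)/def2-SVP in the gas phase on the E-alkene path, 5.7 kcal/mol, is lower than that on the Z-alkene path, 7.2 kcal/mol. One more pair of barriers is worth setting beside the first, to let you see how far the gap hangs on the method. The barrier in electronic energy above the reactant at its lowest located minimum at B3LYP-D3(BJ)/def2-SVP in the gas phase on the Z-alkene path, 46.2 kcal/mol, is higher than that on the E-alkene path, 39.7 kcal/mol.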